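What is the barrier of `CC(Cl)=[C:5]=[O:7].CO[C:3](C)=[C:2]=O>>CO[C@@:3]1(C)/[C:5](=C(\C)Cl)[O:7][C:2]1=O`, and how does its value depend on the starting point of the count and on the level of theory?

C3 carries a methoxy group and a methyl group and is bonded to C2, the central carbon of its ketene. C5 is the central carbon of the other ketene, bonded to O7, and the carbon next to it carries a chlorine and a methyl group. C3-C5 and C2-O7 are the new bonds, while C3-C2 and C5-O7 each drop to a single bond. As drawn, from left to right, this step is a [2+2] cycloaddition of two ketenes to a 4-alkylidene beta-lactone (the diketene type).

From the structures the forecaster expected the methoxy group to make C3 the nucleophilic end (a mistaken reason, since C3 owes that role to the ketene's own polarity, while the methoxy group donates toward C2) and the chlorine to make C5 a good electrophilic site. The forecaster reasoned that this match should bring the barrier down from that of an unactivated ketene pair. It expected the orthogonal twist of the two cumulenes and the new quaternary carbon at C3 to keep the barrier up. The forecaster reasoned that two new sigma bonds should outweigh the price of the lactone ring and the quaternary centre. It expected the ring oxygen and the conjugated exocyclic alkene to add some stabilization and the step to run clearly downhill.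

The level is ωB97M-V/def2-TZVP//B3LYP-D3(BJ)/def2-SVP in the gas phase and the energies are given in electronic energy, unless something else is named; a barrier is counted from the separated molecules. The calculation finds a 13.5 kcal/mol barrier in electronic energy above the separated molecules at ωB97M-V/def2-TZVP//B3LYP-D3(BJ)/def2-SVP in the gas phase. The blind forecast of 22.0 kcal/mol for the barrier in electronic energy above the separated molecules at ωB97M-V/def2-TZVP//B3LYP-D3(BJ)/def2-SVP in the gas phase was 8.5 kcal/mol too high.

The count of the barrier has a second possible start. With that second start, the step has a 17.6 kcal/mol barrier in electronic energy above the complex of the two partners at ωB97M-V/def2-TZVP//B3LYP-D3(BJ)/def2-SVP in the gas phase. The level of the geometry separates the two zeros as well. Counted from the complex of the two partners the barrier in electronic energy at B3LYP-D3(BJ)/def2-SVP in the gas phase is 6.3 kcal/mol higher than counted from the separated molecules. Keep basis-set superposition in mind: with a double-zeta basis, partners that sit close use each other's basis functions, so the complex and the saddle point both come out a few kcal/mol too low relative to the separated molecules.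

The same geometries serve for the remaining levels. The barrier in electronic energy above the separated molecules in the gas phase, always with the saddle point and the minima on both sides as optimised at B3LYP-D3(BJ)/def2-SVP, comes to 10.7 kcal/mol at B3LYP-D3(BJ)/def2-SVP, 10.9 kcal/mol at M06-2X/6-31G(d), 8.6 kcal/mol at PBE0-D3(BJ)/def2-SVP, 15.9 kcal/mol at ωB97X-D/def2-TZVP and 13.5 kcal/mol at ωB97M-V/def2-TZVP. Three shifts against the level of the geometry can be read from these values. In the first, going from B3LYP-D3(BJ)/def2-SVP to M06-2X/6-31G(d)//B3LYP-D3(BJ)/def2-SVP, in electronic energy in the gas phase, moves the barrier, counted from the separated molecules, by 0.2 kcal/mol, which counts as about the same. In the second, going from B3LYP-D3(BJ)/def2-SVP to PBE0-D3(BJ)/def2-SVP//B3LYP-D3(BJ)/def2-SVP, in electronic energy in the gas phase, lowers the barrier, counted from the separated molecules, by 2.1 kcal/mol. In the third, going from B3LYP-D3(BJ)/def2-SVP to ωB97X-D/def2-TZVP//B3LYP-D3(BJ)/def2-SVP, in electronic energy in the gas phase, raises the barrier, counted from the separated molecules, by 5.2 kcal/mol.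

The remaining question concerns the two ends of the step, where the calculation arrives at a reaction energy in electronic energy between the separate, relaxed molecules of the two sides at ωB97M-V/def2-TZVP//B3LYP-D3(BJ)/def2-SVP in the gas phase that comes to -48.3 kcal/mol. The blind forecast of -21.0 kcal/mol for the reaction energy in electronic energy between the separate, relaxed molecules of the two sides at ωB97M-V/def2-TZVP//B3LYP-D3(BJ)/def2-SVP in the gas phase was 27.3 kcal/mol too high.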